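The step as drawn is `C=C[O-:9].CC[C:4](=[CH2:5])[C:2](=O)OC>>C=C[O:9][CH2:5]/[C:4](CC)=[C:2](\[O-])OC`. Start with what sits around the reacting atoms. O9 carries the negative charge and is bonded to a carbon that is itself part of a carbon-carbon double bond. In the other partner, C5 is a methylene end, doubly bonded to C4. C4 bears an ethyl group and is also bonded to C2, the carbonyl carbon of a methyl ester. As drawn, from left to right, this step is a conjugate addition to an unsaturated carbonyl compound. Setting the two sides of the drawing against each other, O9-C5 forms, C5-C4 drops to a single bond, C4-C2 rises to a double bond and the carbonyl bond from C2 to oxygen drops to a single bond. The negative charge ends up on an oxygen attached to C2.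

A chemist who asks for the barrier of this step meets several numbers for one saddle point. How high is it? Where do the different kinds of energy place it? From which starting point is it counted? And where does the step lead?

To fix the terms, barriers are counted from the separated molecules; unless something else is named they are given in electronic energy, in a conductor-like polarizable continuum model of dimethyl sulfoxide, at ωB97M-V/def2-TZVP//B3LYP-D3(BJ)/ma-def2-SVP (with p functions on hydrogen); the geometries were optimised in that medium too. On that footing the calculation gives an 8.0 kcal/mol barrier in electronic energy above the separated molecules at ωB97M-V/def2-TZVP//B3LYP-D3(BJ)/ma-def2-SVP (with p functions on hydrogen) in a conductor-like polarizable continuum model of dimethyl sulfoxide. With zero-point energy included, the step has a 9.3 kcal/mol barrier in electronic energy with zero-point energy above the separated molecules at ωB97M-V/def2-TZVP//B3LYP-D3(BJ)/ma-def2-SVP (with p functions on hydrogen) in a conductor-like polarizable continuum model of dimethyl sulfoxide. In enthalpy it shows a 9.0 kcal/mol barrier in enthalpy above the separated molecules at ωB97M-V/def2-TZVP//B3LYP-D3(BJ)/ma-def2-SVP (with p functions on hydrogen) in a conductor-like polarizable continuum model of dimethyl sulfoxide. Free energy with harmonic vibrations brings a 20.5 kcal/mol barrier in free energy (harmonic, 1 atm) above the separated molecules at ωB97M-V/def2-TZVP//B3LYP-D3(BJ)/ma-def2-SVP (with p functions on hydrogen) in a conductor-like polarizable continuum model of dimethyl sulfoxide. With the low modes handled after Grimme, the step has a 21.3 kcal/mol barrier in free energy (low modes after Grimme, 1 atm) above the separated molecules at ωB97M-V/def2-TZVP//B3LYP-D3(BJ)/ma-def2-SVP (with p functions on hydrogen) in a conductor-like polarizable continuum model of dimethyl sulfoxide.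

A standard state is the agreed concentration at which each dissolved species is taken to stand when its free energy is quoted. In the molar standard state, the harmonic treatment gives an 18.6 kcal/mol barrier in free energy (harmonic, 1 M) above the separated molecules at ωB97M-V/def2-TZVP//B3LYP-D3(BJ)/ma-def2-SVP (with p functions on hydrogen) in a conductor-like polarizable continuum model of dimethyl sulfoxide. The Grimme treatment, in that same standard state, gives a 19.4 kcal/mol barrier in free energy (low modes after Grimme, 1 M) above the separated molecules at ωB97M-V/def2-TZVP//B3LYP-D3(BJ)/ma-def2-SVP (with p functions on hydrogen) in a conductor-like polarizable continuum model of dimethyl sulfoxide.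

All of these count from the separated molecules. The two partners also form a complex, and that minimum at the reactant end of the path is a second zero. Counted from it, the step has an 11.0 kcal/mol barrier in electronic energy above the complex of the two partners at ωB97M-V/def2-TZVP//B3LYP-D3(BJ)/ma-def2-SVP (with p functions on hydrogen) in a conductor-like polarizable continuum model of dimethyl sulfoxide. The harmonic free-energy count from this zero, in the molar standard state, comes to a 14.3 kcal/mol barrier in free energy (harmonic, 1 M) above the complex of the two partners at ωB97M-V/def2-TZVP//B3LYP-D3(BJ)/ma-def2-SVP (with p functions on hydrogen) in a conductor-like polarizable continuum model of dimethyl sulfoxide. The Grimme count from the same zero and standard state comes to a 13.1 kcal/mol barrier in free energy (low modes after Grimme, 1 M) above the complex of the two partners at ωB97M-V/def2-TZVP//B3LYP-D3(BJ)/ma-def2-SVP (with p functions on hydrogen) in a conductor-like polarizable continuum model of dimethyl sulfoxide.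

Now the two zeros side by side, at the level of the geometries. Counted from the complex of the two partners the barrier in electronic energy at B3LYP-D3(BJ)/ma-def2-SVP (with p functions on hydrogen) in a conductor-like polarizable continuum model of dimethyl sulfoxide is 2.5 kcal/mol higher than counted from the separated molecules. One caution: in a basis of this size each partner borrows the other's basis functions once the two are close, which lowers the complex and the transition state by a few kcal/mol against the separated molecules (basis-set superposition).

Where does the step lead? The step has a 9.1 kcal/mol reaction energy in electronic energy between the minima at the two ends of the path at B3LYP-D3(BJ)/ma-def2-SVP (with p functions on hydrogen) in a conductor-like polarizable continuum model of dimethyl sulfoxide. It also has a 7.2 kcal/mol reaction energy in electronic energy between the minima at the two ends of the path at ωB97M-V/def2-TZVP//B3LYP-D3(BJ)/ma-def2-SVP (with p functions on hydrogen) in a conductor-like polarizable continuum model of dimethyl sulfoxide.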